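The forecaster pictured `CC[C:4]#[N+:3][N-:7]C.C/[CH:2]=[CH:9]\C=O>>CC[C:4]1=[N:3][N:7](C)[C@H:2](C)[C@@H:9]1C=O` as the closing of a five-membered ring through the new bonds C4-C9 and N7-C2. The step drawn here, read from left to right, is a 1,3-dipolar cycloaddition of a nitrile imine to an alkene. Partner A is `CC[C:4]#[N+:3][N-:7]C`, which bears N3, C4 and N7, and partner B is `C/[CH:2]=[CH:9]\C=O`, which bears C2 and C9. In partner A, N3 stands between C4, which bears the ethyl group, and N7, which bears a methyl group. In partner B, C2 bears a methyl group and C9 bears the aldehyde group. Two bonds form, C9-C2 drops to a single bond, and C4-N3 drops to a double bond.

What has to be settled before any figure can be named? The ends of the two partners come first. The forecaster reasoned that C4 would be the more nucleophilic end of partner A and would carry the larger coefficient in the occupied frontier orbital. It argued, mistakenly, that the aldehyde group should make C9 the better electrophilic site for that carbon, when in fact that group makes the β carbon, C2, the electrophilic end of the alkene. Following that mistaken ranking, the forecaster thought that the methyl group on C2 would leave that carbon less electrophilic and would keep N7 further off. It expected C4-C9 to be the closer contact at the transition state and N7-C2 to stay appreciably longer.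

How high is the barrier, then? The forecaster judged partner A reactive and its distortion cost small. It reasoned that the electronic gap would be narrow with a conjugated aldehyde as partner. The forecaster expected the cis double bond and the s-trans aldehyde each to add somewhat to the barrier. And how far along should the saddle point lie? The forecaster reasoned that a reactive partner and a strongly exothermic ring closure should give an early transition state with both forming bonds still long.

Now to the calculation, one question at a time. Is there one barrier to cross, or several? The path has a single stage, with a single imaginary frequency of 288i cm-1. Along the path N7-C2 and C4-C9 change together.

What separates the reacting carbons at the saddle point? The optimised structure has C4-C9 measuring 2.39 Å at the transition state, and the forecast of 2.20 Å for C4-C9 came out 0.19 Å too short. What of the other contact? The same structure has N7-C2 measuring 2.30 Å. The forecast of 2.45 Å for N7-C2 came out 0.15 Å too long, which counts as a hit. The guess that C4-C9 would be the closer contact did not hold, however: N7-C2 is the shorter one. For scale, the product has C4-C9 measuring 1.54 Å at the product end of the path and N7-C2 measuring 1.48 Å.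

Distances alone leave open how much bonding exists, so a further measure is needed. Charges are IAO charges and bond orders are Wiberg bond orders in the IAO basis, at B3LYP-D3(BJ)/def2-SVP. The saddle point carries a C4-C9 bond order of 0.18 at the transition state and an N7-C2 bond order of 0.27. On average the two forming bonds stand at 23% of their change in bond order. The blind forecast that the transition state would be early holds: this is an early transition state.

Has charge moved between the partners by this point? Partner A has given up 0.14 e of charge at the transition state, and partner B has taken up 0.14 e of charge at the transition state. And what do the frontier orbitals of the separate partners show? The gap from the HOMO of partner B to the LUMO of partner A at B3LYP-D3(BJ)/def2-SVP, 6.7 eV, is larger than the gap from the HOMO of partner A to the LUMO of partner B at B3LYP-D3(BJ)/def2-SVP, 3.9 eV.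

That leaves the energies, and their convention has to be fixed beforehand: unless the sentence names something else, read every energy as electronic energy at ωB97M-V/def2-TZVP on geometries from B3LYP-D3(BJ)/def2-SVP in the gas phase and every barrier as measured from the complex of the two partners. What does it cost to bend each partner into its saddle-point shape? The electronic distortion energy of partner B at B3LYP-D3(BJ)/def2-SVP in the gas phase, 4.7 kcal/mol, is smaller than that of partner A, 11.0 kcal/mol. Against that cost stands an electronic interaction energy of -19.6 kcal/mol between the two distorted partners at the transition state at B3LYP-D3(BJ)/def2-SVP in the gas phase. Across the whole step, the calculation has a reaction energy that comes to -59.0 kcal/mol in electronic energy between the minima at the two ends of the path at ωB97M-V/def2-TZVP//B3LYP-D3(BJ)/def2-SVP in the gas phase.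

One question remains, the height of the barrier itself. In the calculation, the barrier in electronic energy above the complex of the two partners in the gas phase, always with the saddle point and the minima on both sides as optimised at B3LYP-D3(BJ)/def2-SVP, comes to 5.0 kcal/mol at B3LYP-D3(BJ)/def2-SVP, 7.1 kcal/mol at B3LYP/6-31G(d), 5.8 kcal/mol at B3LYP-D3(BJ)/def2-TZVP, 4.3 kcal/mol at PBE0-D3(BJ)/def2-TZVP and 6.6 kcal/mol at ωB97M-V/def2-TZVP. The blind forecast of 13.0 kcal/mol for the barrier in electronic energy above the complex of the two partners at ωB97M-V/def2-TZVP//B3LYP-D3(BJ)/def2-SVP in the gas phase came out 6.4 kcal/mol too high.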